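Notes to self, starting with the reacting atoms as drawn in `O=C(c1cccc([C:3]#[N+:9][S-:1])c1)C(F)(F)F.CO[CH:8]=[CH2:7]>>CO[C@H:8]1[S:1][N:9]=[C:3](c2cccc(C(=O)C(F)(F)F)c2)[CH2:7]1`: C3 bears an aryl ring, C8 bears a methoxy group and one hydrogen, and C7 is a methylene end with two hydrogens.

The step drawn here, read from left to right, is a 1,3-dipolar cycloaddition of a nitrile sulfide to an alkene.

The nitrile sulfide is `O=C(c1cccc([C:3]#[N+:9][S-:1])c1)C(F)(F)F`: a benzene ring with two substituents meta to each other, one the chain through C3 and the other a trifluoroacetyl group, which is a ketone carbonyl carrying a trifluoromethyl group. In the chain, C3 is triple-bonded to N9, N9 carries the formal positive charge, and the terminal S1 carries the formal negative charge. The alkene is `[CH2:7]=[CH:8]OC`, methyl vinyl ether, with C7 and C8 sharing the double bond and the methoxy oxygen attached to C8. Neither the ketone, the methoxy group nor the benzene ring has a bond that changes.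

Two bonds form between the ends of the two molecules. C3-C7 joins the nitrile carbon to the methylene end, and S1-C8 joins the sulfur to the carbon bearing the methoxy group. C3-N9 drops to a double bond, and C7-C8 drops to a single bond.

The product has a five-membered ring closed through the two new bonds, with no formal charges left. C3 keeps its aryl group, C7 is a ring methylene, and C8 is a stereocentre bearing the methoxy group, one hydrogen and S1.

Barriers from the separated molecules, in electronic energy, in the gas phase, on geometries optimised at B3LYP-D3(BJ)/def2-SVP.

This step's barrier is 2.3 kcal/mol at B3LYP-D3(BJ)/def2-SVP and 7.8 kcal/mol at ωB97M-V/def2-TZVP: it moves by +5.5 kcal/mol.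

Over 453 steps of the class, computed alike, that change has a median of +5.1 kcal/mol; its middle eight tenths run from +4.1 kcal/mol to +6.2 kcal/mol: this step lies inside that span.

For a next step of this class computed alike: add the class's median to the barrier at B3LYP-D3(BJ)/def2-SVP and allow for 1.1 kcal/mol: so near the sum came to the barrier at ωB97M-V/def2-TZVP in eight of ten or more of these steps.

Held against this step: the sum, 7.4 kcal/mol, lies 0.4 kcal/mol from the barrier at ωB97M-V/def2-TZVP, 7.8 kcal/mol: inside the allowance.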